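Note to self: read the groups at the reacting atoms straight off the drawing in `COC(=O)[N-:1][N+:3](C)=[CH2:8].C/[CH:6]=[CH:9]\OC(F)(F)F>>COC(=O)[N:1]1[N:3](C)[CH2:8][C@H:6](C)[C@@H:9]1OC(F)(F)F`. As drawn, from left to right, this step is a 1,3-dipolar cycloaddition of an azomethine imine to an alkene.

Take the dipole partner, `COC(=O)[N-:1][N+:3](C)=[CH2:8]`, end by end. N1 has the formal negative charge and carries the methoxycarbonyl group, whose carbonyl carbon is bonded straight to it. N1 is joined to N3, the middle atom, which has the formal positive charge and a methyl group. N3 is double-bonded to C8, a bare methylene end with two hydrogens and no substituent.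

Now the alkene, `C/[CH:6]=[CH:9]\OC(F)(F)F`. C6 has one hydrogen and a methyl group. C9 has one hydrogen and a trifluoromethoxy group, attached through its oxygen. As drawn, the methyl and trifluoromethoxy groups lie on the same side of the double bond.

Two bonds form: C8-C6 joins the methylene end to the methyl-bearing alkene carbon, and N1-C9 joins the negatively charged nitrogen to the oxygen-bearing alkene carbon. C8-N3 drops to a single bond, and C6-C9 drops to a single bond. The saddle point has the exo shape, with the methyl group on C6 as the reference group.

The product, `COC(=O)[N:1]1[N:3](C)[CH2:8][C@H:6](C)[C@@H:9]1OC(F)(F)F`, is neutral and has a new five-membered ring containing both nitrogens and three carbons. C6 and C9 are now stereocentres, and C8 is a ring methylene.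

Barriers from the separated molecules, in electronic energy, in the gas phase, on geometries optimised at B3LYP-D3(BJ)/def2-SVP. 11.6 kcal/mol at B3LYP/def2-SVP, 2.6 kcal/mol at B3LYP-D3(BJ)/def2-SVP: this step's barrier moves by -9.0 kcal/mol between the two. The moves of 339 steps computed alike in its class have the median -9.6 kcal/mol; eight of ten of those steps lie between -10.8 kcal/mol and -8.3 kcal/mol: this step lies inside that span. For a next step computed alike, put the B3LYP-D3(BJ)/def2-SVP barrier at the B3LYP/def2-SVP barrier plus the class's median, allowance 1.3 kcal/mol: eight of ten or more of the counted steps lay inside. By themselves this step's two barriers differ by 9.0 kcal/mol; adding the median gives 2.0 kcal/mol and leaves 0.6 kcal/mol: within the allowance. This step is itself among the 339 steps counted.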